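Note to self: start with the groups on the reacting atoms, all of them readable straight from the drawing of `CO[B:8](OC)[CH2:9][CH:5]=[CH2:3].FC[CH:4]=[O:1]>>CO[B:8](OC)[O:1][C@@H:4](CF)[CH2:3][CH:5]=[CH2:9]`. As drawn, from left to right, this step is an allylboration of an aldehyde. In `[CH2:3]=[CH:5][CH2:9][B:8](OC)OC`, B8 carries two methoxy groups and the methylene carbon C9. C9 is bonded to C5, and C5 is double-bonded to C3, a bare methylene end with two hydrogens. The partner `[O:1]=[CH:4]CF` is an aldehyde: C4 is double-bonded to O1 and carries one hydrogen and a fluoromethyl group, with the fluorine on the carbon next to C4. Now the changes. Two bonds form: C3-C4 joins the methylene end to the aldehyde carbon, and B8-O1 joins boron to the carbonyl oxygen. One bond breaks, C9-B8, which takes boron off its carbon. O1-C4 drops to a single bond, C3-C5 drops to a single bond, and C5-C9 rises to a double bond. At the saddle point the reacting atoms form a ring of six atoms, a boat. In the product `[CH2:9]=[CH:5][CH2:3][C@H:4](CF)[O:1][B:8](OC)OC`, C4 is a new stereocentre bearing O1, a hydrogen, the fluoromethyl group and C3, while O1 now bears boron and C9 is the methylene end of the alkene.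

In this class two molecules meet at the saddle point; its barriers here are measured from the separated molecules, at B3LYP-D3(BJ)/def2-SVP, on that level's own geometries and harmonic frequencies, each gas ideal at 1 atm, 298.15 K. Three terms lead from the electronic barrier to the free energy of activation: zero-point energy, thermal enthalpy, and minus the temperature times the entropy, each as a change. This step's barrier is 4.6 kcal/mol in electronic energy and 22.1 kcal/mol in free energy: a correction of +17.5 kcal/mol. +17.0 kcal/mol is the entropy term by itself: where two molecules moved and turned freely, one unit does so at the saddle point, and the rest has become vibration. +17.2 kcal/mol is the median correction over 56 of the class's steps, and +16.3 kcal/mol to +18.2 kcal/mol holds four in five of them; the step told here lies inside that range. An estimate for a further step of the class: its electronic barrier and 17.2 kcal/mol on top, give or take 1.0 kcal/mol; at least four counted steps in five bear that out. 4.6 kcal/mol plus 17.2 kcal/mol makes 21.8 kcal/mol; computed: 22.1 kcal/mol; the gap, 0.3 kcal/mol, lies inside the margin. This step's electronic barrier is better taken from ωB97M-V/def2-TZVP, which on the same geometries gives 11.8 kcal/mol.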